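The acetyl group of `CC(=O)[C:5]1=[CH:6][CH2:1]N(C)[CH2:7]1` sits on C5, and a double bond joins C5 to C6. The ring nitrogen carries a methyl group and is bonded to two methylene carbons, C1 and C7. Each of these holds one of the hydrogens that leave: H1 on C1 and H7 on C7. C7 is bonded directly to C5, the carbon with the acetyl group, and C1 is bonded to C6.

As drawn, from left to right, this step is a loss of dihydrogen from a five-membered ring (a 1,4-elimination across the ring).

Which bonds have to change on the way to `CC(=O)[c:5]1[cH:6][cH:1]n(C)[cH:7]1` and `[H][H]`? H1-C1 and C7-H7 break, and H1-H7 forms. Inside the ring, C1-C6 and C5-C7 gain double-bond character, and C6-C5 drops to a single bond. The saddle point and the minima on both sides were optimised at B3LYP-D3(BJ)/def2-SVP, and every other level in this account is a single point on those geometries.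

How high does the saddle point stand above the reactant, level by level? Energies are given in electronic energy at B3LYP-D3(BJ)/def2-SVP in the gas phase, unless something else is named, and a barrier is counted from the reactant at its lowest located minimum. The step from `CC(=O)C1=CCN(C)C1` faces a 44.8 kcal/mol barrier in electronic energy above the reactant at its lowest located minimum at B3LYP-D3(BJ)/def2-SVP in the gas phase. A single point on these structures gives a 48.3 kcal/mol barrier in electronic energy above the reactant at its lowest located minimum at M06-2X/6-311+G(d,p)//B3LYP-D3(BJ)/def2-SVP in the gas phase. The second single point gives a 48.8 kcal/mol barrier in electronic energy above the reactant at its lowest located minimum at ωB97X-D/6-311+G(d,p)//B3LYP-D3(BJ)/def2-SVP in the gas phase.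

What separates the two sides of the equation once the hydrogen molecule has gone its own way? The calculation finds a reaction energy of 2.1 kcal/mol in electronic energy between the separate, relaxed molecules of the two sides at B3LYP-D3(BJ)/def2-SVP in the gas phase. The first single point on these minima comes to a reaction energy of 3.1 kcal/mol in electronic energy between the separate, relaxed molecules of the two sides at M06-2X/6-311+G(d,p)//B3LYP-D3(BJ)/def2-SVP in the gas phase. For the second, the figure is a reaction energy of 5.2 kcal/mol in electronic energy between the separate, relaxed molecules of the two sides at ωB97X-D/6-311+G(d,p)//B3LYP-D3(BJ)/def2-SVP in the gas phase.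

How large is the step from the barrier at the level of the geometry to each single-point barrier? Taking the levels in the same order, going from B3LYP-D3(BJ)/def2-SVP to M06-2X/6-311+G(d,p)//B3LYP-D3(BJ)/def2-SVP, in electronic energy in the gas phase, raises the barrier, counted from the reactant at its lowest located minimum, by 3.5 kcal/mol. For the second single point, going from B3LYP-D3(BJ)/def2-SVP to ωB97X-D/6-311+G(d,p)//B3LYP-D3(BJ)/def2-SVP, in electronic energy in the gas phase, raises the barrier, counted from the reactant at its lowest located minimum, by 4.0 kcal/mol.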